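I start with what is drawn: `CO[C:1](=[CH2:4])[O:2][CH2:8]/[CH:7]=[CH:3]/c1cccc([N+](=O)[O-])c1`. C1 carries a methoxy group. C1 also carries O2, and a double bond to the methylene end C4. O2 is bonded to C8, a methylene carbon. C8 is joined to C7, and C7 is double-bonded to C3. C3 carries the aryl ring, and that ring has a nitro group. So I have six atoms in a row: C4, C1, O2, C8, C7, C3. The two ends of that row are C4 and C3. I commit to joining them.

The step as drawn is `CO[C:1](=[CH2:4])[O:2][CH2:8]/[CH:7]=[CH:3]/c1cccc([N+](=O)[O-])c1>>CO[C:1]([CH2:4][C@H:3](c1cccc([N+](=O)[O-])c1)[CH:7]=[CH2:8])=[O:2]`. C4-C3 forms. O2-C8 breaks. C1-O2 rises to a double bond, and C8-C7 rises to a double bond. C4-C1 drops to a single bond, and C7-C3 drops to a single bond. C3 then bears four different groups: a hydrogen, the aryl ring, the vinyl group of C7 and C8, and the methylene C4. So C3 becomes a stereocentre.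

Here is the fork. Both paths make and break the same bonds. They differ by name: one is the boat path, the other the chair path. At the saddle point of the first, the six atoms of the ring lie roughly as in the boat form of cyclohexane. At the saddle point of the second, they lie roughly as in its chair form. The boat path ends in `[CH2:8]=[CH:7][C@H:3]([CH2:4][C:1](=[O:2])OC)c1cccc([N+](=O)[O-])c1`. The chair path ends in `[CH2:8]=[CH:7][C@@H:3]([CH2:4][C:1](=[O:2])OC)c1cccc([N+](=O)[O-])c1`. I compare the two drawings. They are mirror images, and the hand drawn at C3 is arbitrary: the reactant is achiral, so each path gives both enantiomers.

What can be said from the structures alone? The forecaster reasoned that the chair would give good overlap between C4 and C3. It reasoned that the forming and breaking bonds would stay uneclipsed there. The forecaster argued that the boat would eclipse the two fragments. It thought that the aryl group on C3 would meet close contact with the methoxy side in the boat. The forecaster assumed that the nitro group would act the same way in both geometries. The forecaster expected that the chair path would have the lower barrier. It reasoned that nothing in this molecule would shrink the margin of the chair over the boat.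

The level is ωB97M-V/def2-TZVP//B3LYP-D3(BJ)/def2-SVP in the gas phase, the energies are given in electronic energy and a barrier is counted from the reactant at its lowest located minimum, unless something else is named.

Now the two barriers. The blind forecast that the chair path would have the lower barrier holds: the barrier in electronic energy above the reactant at its lowest located minimum at ωB97M-V/def2-TZVP//B3LYP-D3(BJ)/def2-SVP in the gas phase on the boat path, 26.5 kcal/mol, is higher than that on the chair path, 25.2 kcal/mol. The chair path is favoured over the boat path, of the paths computed. I want the size of the gap. The barrier in electronic energy above the reactant at its lowest located minimum at ωB97M-V/def2-TZVP//B3LYP-D3(BJ)/def2-SVP in the gas phase of the chair path lies 1.3 kcal/mol below that of the boat path. The blind forecast of 5.0 kcal/mol for the gap by which the chair path would lie below the other, both barriers taken in electronic energy above the reactant at its lowest located minimum at ωB97M-V/def2-TZVP//B3LYP-D3(BJ)/def2-SVP in the gas phase, came out 3.7 kcal/mol too large.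

Now the transition states. Bond orders are Wiberg bond orders in the IAO basis and charges are IAO charges, at B3LYP-D3(BJ)/def2-SVP. I take the boat path and ask how far the two drawn bonds have come. At the boat transition state, C4-C3 is less advanced than O2-C8. The chair path gets the same question. At the chair transition state, C4-C3 is less advanced than O2-C8. Where do these saddle points stand along the path? The transition state is early in both paths. I set the two paths side by side for progress and charge. The two paths are about the same in the share of its change in bond order that C4-C3 has made, the share of its change in bond order that O2-C8 has made, the charge on C4, the charge on O2, the charge on C8 and the charge on C3, all at the transition state.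

Now the products. The reaction energy in electronic energy between the reactant and the product, each at its lowest located minimum at ωB97M-V/def2-TZVP//B3LYP-D3(BJ)/def2-SVP in the gas phase on the boat path, -33.3 kcal/mol, and that on the chair path, -33.3 kcal/mol, are about the same.

One comparison of the two barriers remains. The barrier in electronic energy above the reactant at its lowest located minimum at B3LYP-D3(BJ)/def2-SVP in the gas phase on the boat path, 21.0 kcal/mol, and that on the chair path, 20.0 kcal/mol, are about the same.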